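A: In `N#CC/[N:2]=[CH:5]/[C:6]1=[C:1]([CH3:7])CCCC1>>N#CC[NH:2]/[CH:5]=[C:6]1/CCCC[C:1]1=[CH2:7]` the bond H7-C7 has to break and the bond H7-N2 has to form.

B: So H7 leaves the methyl carbon C7 and lands on N2. What happens to the atoms between them?

A: C7 is bonded to C1, C1 to C6, C6 to C5 and C5 to N2. C5-N2 drops to a single bond, C1-C6 drops to a single bond, C6-C5 rises to a double bond and C7-C1 rises to a double bond. C1 and C6 belong to a six-membered carbon ring, and N2 carries a methylene group bearing the cyano group.

B: How is the step classed?

A: The step drawn here, read from left to right, is a [1,5] sigmatropic shift of hydrogen from a methyl group, cis to the imine carbon and facing the lone pair of nitrogen, to the nitrogen of a 1-azadiene, giving a dienamine.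

B: How high is the saddle point above the reactant? And is there one number, or does it move with the kind of energy, the level and the medium?

A: The convention comes first: unless the sentence names something else, read every energy as electronic energy at ωB97M-V/def2-TZVP on geometries from B3LYP-D3(BJ)/def2-SVP in the gas phase and every barrier as measured from the reactant at its lowest located minimum. The calculation gives a 34.4 kcal/mol barrier in electronic energy above the reactant at its lowest located minimum at ωB97M-V/def2-TZVP//B3LYP-D3(BJ)/def2-SVP in the gas phase.

B: Now the kinds of energy, starting from that bare electronic figure. What comes in next?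

A: Zero-point energy is the vibrational energy that a molecule retains at absolute zero. Counting it, the step has a 31.8 kcal/mol barrier in electronic energy with zero-point energy above the reactant at its lowest located minimum at ωB97M-V/def2-TZVP//B3LYP-D3(BJ)/def2-SVP in the gas phase.

B: And enthalpy?

A: Here the computed step shows a 31.2 kcal/mol barrier in enthalpy above the reactant at its lowest located minimum at ωB97M-V/def2-TZVP//B3LYP-D3(BJ)/def2-SVP in the gas phase.

B: Free energy?

A: The harmonic route yields a 32.0 kcal/mol barrier in free energy (harmonic, 1 atm) above the reactant at its lowest located minimum at ωB97M-V/def2-TZVP//B3LYP-D3(BJ)/def2-SVP in the gas phase.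

B: And the treatment of the low modes?

A: That treatment brings a 32.2 kcal/mol barrier in free energy (low modes after Grimme, 1 atm) above the reactant at its lowest located minimum at ωB97M-V/def2-TZVP//B3LYP-D3(BJ)/def2-SVP in the gas phase.

B: The standard state?

A: Switching it yields a 32.0 kcal/mol barrier in free energy (harmonic, 1 M) above the reactant at its lowest located minimum at ωB97M-V/def2-TZVP//B3LYP-D3(BJ)/def2-SVP in the gas phase, and beside it stands a 32.2 kcal/mol barrier in free energy (low modes after Grimme, 1 M) above the reactant at its lowest located minimum at ωB97M-V/def2-TZVP//B3LYP-D3(BJ)/def2-SVP in the gas phase.

B: Now keep the geometries and change the level. What does each give?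

A: The barrier in electronic energy above the reactant at its lowest located minimum in the gas phase, always with the saddle point and the minima on both sides as optimised at B3LYP-D3(BJ)/def2-SVP, comes to 29.9 kcal/mol at B3LYP-D3(BJ)/def2-SVP, 33.7 kcal/mol at M06-2X/6-311+G(d,p), 34.2 kcal/mol at M06-2X/def2-TZVP, 28.4 kcal/mol at PBE0-D3(BJ)/def2-SVP and 34.4 kcal/mol at ωB97M-V/def2-TZVP.

B: And each one against the level that supplied the geometries?

A: Taking them in turn, set against B3LYP-D3(BJ)/def2-SVP, M06-2X/6-311+G(d,p)//B3LYP-D3(BJ)/def2-SVP raises the barrier, counted from the reactant at its lowest located minimum, by 3.8 kcal/mol; both barriers are in electronic energy in the gas phase. Next, set against B3LYP-D3(BJ)/def2-SVP, M06-2X/def2-TZVP//B3LYP-D3(BJ)/def2-SVP raises the barrier, counted from the reactant at its lowest located minimum, by 4.3 kcal/mol; both barriers are in electronic energy in the gas phase. Then, set against B3LYP-D3(BJ)/def2-SVP, PBE0-D3(BJ)/def2-SVP//B3LYP-D3(BJ)/def2-SVP lowers the barrier, counted from the reactant at its lowest located minimum, by 1.5 kcal/mol; both barriers are in electronic energy in the gas phase.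

B: What happens with a continuum solvent?

A: Going from the gas phase to a conductor-like polarizable continuum model of acetonitrile at B3LYP-D3(BJ)/def2-SVP, in electronic energy, moves the barrier, counted from the reactant at its lowest located minimum, by 0.3 kcal/mol: the two values count as about the same; going from the gas phase to the SMD (solvation model based on density) continuum model of acetonitrile at B3LYP-D3(BJ)/def2-SVP, in electronic energy, moves the barrier, counted from the reactant at its lowest located minimum, by 0.1 kcal/mol: the two values count as about the same.

B: And the second medium?

A: Going from the gas phase to a conductor-like polarizable continuum model of toluene at B3LYP-D3(BJ)/def2-SVP, in electronic energy, moves the barrier, counted from the reactant at its lowest located minimum, by 0.1 kcal/mol: the two values count as about the same; going from the gas phase to the SMD (solvation model based on density) continuum model of toluene at B3LYP-D3(BJ)/def2-SVP, in electronic energy, moves the barrier, counted from the reactant at its lowest located minimum, by 0.1 kcal/mol: the two values count as about the same.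

B: Where does the step lead?

A: The step has a 4.0 kcal/mol reaction energy in electronic energy between the minima at the two ends of the path at B3LYP-D3(BJ)/def2-SVP in the gas phase. The path has a 4.2 kcal/mol reaction energy in electronic energy between the minima at the two ends of the path at ωB97M-V/def2-TZVP//B3LYP-D3(BJ)/def2-SVP in the gas phase.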